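`N#C[S@@:4](=[O:5])[S:3][CH:7]1CCCC1`

I start with the structures. S4 carries the cyano group and an oxygen, O5, drawn with a double bond. S4 is also bonded to S3, and S3 is bonded to C7. C7 belongs to a ring of five carbons and bears H7. So the hydrogen on C7 and the oxygen on S4 are separated by the two sulfur atoms.

The reaction as drawn is `N#C[S@@:4](=[O:5])[S:3][CH:7]1CCCC1>>N#C[S:4][OH:5].C1CC[C:7](=[S:3])C1`.

I read the changes off the two sides. H7-O5 forms. H7-C7 breaks. S3-S4 breaks. C7-S3 rises to a double bond, and S4-O5 drops to a single bond. I commit to that list before I touch an energy.

As drawn, from left to right, this step is a syn elimination of a thiosulfinate over five centres, giving a thiocarbonyl compound and a sulfenic acid.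

At the saddle point the reacting atoms form a ring of five atoms: H7, C7, S3, S4 and O5. The saddle point and the minima on both sides were optimised at B3LYP-D3(BJ)/def2-SVP. Every other level here is a single point on those geometries.

Now my questions. How high is the barrier? How much does that number depend on the level? What does M06-2X/6-311+G(d,p) do to it, and what does ωB97X-D/6-311+G(d,p) do?

I fix the convention for the energies first: unless something else is named, barriers are counted from the reactant at its lowest located minimum and given in electronic energy, in the gas phase, at B3LYP-D3(BJ)/def2-SVP.

I keep the geometries and take the single points, one at a time. Set against B3LYP-D3(BJ)/def2-SVP, M06-2X/6-311+G(d,p)//B3LYP-D3(BJ)/def2-SVP raises the barrier, counted from the reactant at its lowest located minimum, by 6.0 kcal/mol; both barriers are in electronic energy in the gas phase.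

Now the second single-point level. Set against B3LYP-D3(BJ)/def2-SVP, ωB97X-D/6-311+G(d,p)//B3LYP-D3(BJ)/def2-SVP raises the barrier, counted from the reactant at its lowest located minimum, by 6.8 kcal/mol; both barriers are in electronic energy in the gas phase.

Next I want the barriers themselves, in the same order of levels. In the calculation, the barrier in electronic energy above the reactant at its lowest located minimum in the gas phase, always with the saddle point and the minima on both sides as optimised at B3LYP-D3(BJ)/def2-SVP, comes to 13.4 kcal/mol at B3LYP-D3(BJ)/def2-SVP, 19.4 kcal/mol at M06-2X/6-311+G(d,p) and 20.2 kcal/mol at ωB97X-D/6-311+G(d,p).

One question remains. Where do the products end up relative to the reactant?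

The calculation gives a reaction energy that comes to -0.2 kcal/mol in electronic energy between the separate, relaxed molecules of the two sides at B3LYP-D3(BJ)/def2-SVP in the gas phase. I take the next level and write down a reaction energy that comes to -5.2 kcal/mol in electronic energy between the separate, relaxed molecules of the two sides at M06-2X/6-311+G(d,p)//B3LYP-D3(BJ)/def2-SVP in the gas phase. The remaining entry is a reaction energy that comes to -4.7 kcal/mol in electronic energy between the separate, relaxed molecules of the two sides at ωB97X-D/6-311+G(d,p)//B3LYP-D3(BJ)/def2-SVP in the gas phase. Outside that comparison, ωB97M-V/def2-TZVP, which benchmarks usually find more accurate, gives this step a barrier of 27.5 kcal/mol on the same geometries. For steps of this kind ωB97M-V/def2-TZVP puts the reaction energy about 9 kcal/mol higher than ωB97X-D/6-311+G(d,p) does, which would make it about +4 kcal/mol for this step. In electronic energy the step is therefore uphill, not downhill.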